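Here is today's step, so look at it closely: `S(=O)(=O)(c1ccc(-c2ccccc2)cc1)Nc1nnc(C[OH:3])s1.O=[C:1]([n+:5]1ccc(cc1)N1CCCC1)C(C)C.[O-:8][C:7](C)=O>>C([O:3][C:1](=O)C(C)C)c1sc(NS(c2ccc(-c3ccccc3)cc2)(=O)=O)nn1.[OH:8][C:7](=O)C.c1[n:5]ccc(N2CCCC2)c1`.

The forecaster thought of a very reactive acyl cation and of a proton shuttle in good position, and it judged both to favour the step. The drawing shows an acyl transfer from an acyl pyridinium ion to an alcohol, with a carboxylate taking the proton. The forecaster was shown the structures, the bonds that change, the method and the questions, and no number.

Read the drawing with me. In the reactants O3 carries H3, C1 is bonded to the ring nitrogen N5, and O8 carries the negative charge of the acetate. In the products O3 is bonded to C1 and the former H3 is bonded to O8.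

So what should stand against so reactive a partner? The forecaster argued that acetate should give up its charge only once O3 is substantially bonded to C1. It reasoned that the alcohol should be a much weaker acid than acetic acid in the gas phase. The isopropyl group beside C1 should raise the cost of pyramidalisation somewhat. The pyrrolidine ring should reduce the electrophilicity of the acyl cation. The forecaster expected both effects to push the barrier up.

And the bonds at the saddle point? The forecaster expected C1-N5 to be stretched beyond its normal length, since the carbon should be turning tetrahedral and the pyridine should be a good leaving group. That bond should stop short of a full break. It reasoned that an alkoxide-like oxygen is the stronger base, so the proton should be largely delivered to acetate; that inference is mistaken as it stands, since the greater basicity in itself favours keeping the proton on O3. On the forecaster's reasoning, H3-O8 should then be only slightly longer than a normal hydroxyl bond.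

Now you can turn to the calculation. The geometries and energies were computed with a neural network potential named OrbMol v2. The potential approximates ωB97M-V/def2-TZVPD. Each electronic energy holds a correction from a small network trained on related steps at the potential's target DFT level. For everything below, the scale is gas-phase electronic energy, from the minimum at the start of the path; in that minimum the molecules form a single complex.

How large is the barrier, then? The computation gives a barrier that comes to 6.4 kcal/mol. The blind forecast of 14.0 kcal/mol for the barrier lay 7.6 kcal/mol too high. The step also carries an energy change of -10.5 kcal/mol between the minima at either end, with the products together as one complex. One conformer and arrangement of the partners was followed, and a lower one is not ruled out.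

What do the bonds look like at the transition state? The bond orders are of Wiberg's kind, computed with GFN2-xTB. Take the carbon-oxygen bond that forms. The computed structure shows O3-C1 measuring 2.03 Å in the transition state and O3-C1 measuring 1.37 Å at the end of the path. Beside them stands a bond order of 0.27 for O3-C1 at the transition state.

Now look at the bond to the ring nitrogen. You read C1-N5 measuring 1.47 Å in the path's first minimum and C1-N5 measuring 1.52 Å at the transition state. The guess of 1.75 Å for C1-N5 lay 0.23 Å too long. That bond carries a bond order of 0.83 for C1-N5.

What about the proton? Its old bond shows O3-H3 measuring 1.01 Å at the reactant end of the path and O3-H3 measuring 1.30 Å at the saddle point. In the computed structure you also find a bond order of 0.28 for O3-H3 and a bond order of 0.54 for H3-O8. Proton transfer runs ahead of O3-C1 bonding, so the guess that acetate would give up its charge only once O3 is substantially bonded to C1 did not hold. Within the acetate there is a bond order of 1.30 for C7-O8. For the proton's new partner, compare H3-O8 measuring 0.98 Å at the path's end with H3-O8 at 1.12 Å in the transition state. The forecast of 1.15 Å for H3-O8 lay 0.03 Å too long. Electronic energies include no zero-point energy, while a hydrogen moves in this step. At the end of this path the pyridine has left the carbon; a shallow tetrahedral adduct on the way is not ruled out at the reference level.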